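`CCCCC(C)(C)[C@@H](c1cccc(OCc2ccccc2)c1)[OH:6].CC(C)[C:7](=O)[n+:8]1ccc(N2CCCC2)cc1.CC(C)C(=O)[O-:9]`

B: At the transition state of this step, is H6 closer to O6 or to O9?

A: Take the step as drawn: `CCCCC(C)(C)[C@@H](c1cccc(OCc2ccccc2)c1)[OH:6].CC(C)[C:7](=O)[n+:8]1ccc(N2CCCC2)cc1.CC(C)C(=O)[O-:9]>>CCCCC(C)(C)[C@@H](c1cccc(OCc2ccccc2)c1)[O:6][C:7](=O)C(C)C.CC(C)C(=O)[OH:9].c1c[n:8]ccc1N1CCCC1`

B: What is it, in one line?

A: The drawing shows an acyl transfer from an acyl pyridinium ion to an alcohol, with a carboxylate taking the proton.

B: Read the structures for me. What sits around the reacting atoms?

A: O6 is the hydroxyl oxygen of the substrate and carries H6. Its carbon also bears a phenyl ring with a benzyloxy group in the meta position, and a quaternary carbon with two methyl groups and a butyl chain. C7 is the carbonyl carbon of the isobutyryl pyrrolidinopyridinium. It bears an isopropyl group and is bonded to N8, the ring nitrogen with the formal positive charge. The pyrrolidine nitrogen stands para to N8. O9 is the oxygen with the formal negative charge in the isobutyrate.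

B: Which bonds change?

A: O6-C7 forms and H6-O9 forms; C7-N8 breaks and O6-H6 breaks. On the product side, O6 is bonded to C7 in the ester, the former H6 is bonded to O9 in the acid, and N8 is a neutral pyridine nitrogen.

B: That leaves C7 open as well. At the transition state, how near is O6 to C7, and how far is N8 from it?

A: For H6, the transition state shows an O6-H6 separation of 1.25 Å in the transition state and an H6-O9 distance of 1.17 Å at the transition state.

B: Against what references?

A: Those are an O6-H6 distance of 1.00 Å at the path's start and an H6-O9 distance of 0.99 Å at the path's product end.

B: And around C7?

A: The same transition state has O6-C7 at 1.96 Å at the saddle and a C7-N8 distance of 1.54 Å in the transition state. Their references are an O6-C7 distance of 1.34 Å at the path's product end and a C7-N8 distance of 1.47 Å at the reactant end.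

B: And the bond orders?

A: The Wiberg bond orders are those of GFN2-xTB. Around C7, the calculation returns a bond order of 0.35 for O6-C7 at the saddle point and a bond order of 0.81 for C7-N8. Around H6 come a bond order of 0.35 for O6-H6 and a bond order of 0.47 for H6-O9.

B: What about the energies?

A: The origin of both geometries and energies is OrbMol v2 (a neural network potential). The potential mimics ωB97M-V with def2-TZVPD. Every electronic energy includes a correction from a small network trained on like steps at the potential's target DFT level. For the energies, the scale is gas-phase electronic energy, from the reactant-side minimum; in that minimum the molecules lie together as one complex.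

B: How high is the transition state, then?

A: The step costs an 8.6 kcal/mol barrier. The start is one located arrangement of the partners, in one conformer, which need not be the lowest.

B: And on the product side?

A: The step closes with a -19.6 kcal/mol reaction energy between the minima at either end, where the products lie together as one complex. Zero-point energy is not part of the electronic energies, and a hydrogen moves in this step. Not drawn is a hydrogen bond at the end, from the former H6 to a carbonyl oxygen. At the end of this path the pyridine has left the carbon; a shallow tetrahedral adduct on the way is not ruled out at the reference level.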